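Reading the drawing for my own notes: `c1(ccc2occ(c(=O)c2c1)/C=N/c1c(OC[CH:1]=[CH2:8])[c:7]cc(F)c1)C>>[C@H:1]1([c:7]2c(c(cc(c2)F)/N=C/c2c(=O)c3c(ccc(c3)C)oc2)OC1)[CH2:8]`. C7 is the ring carbon with the open valence. One of its ring neighbours bears only hydrogen; the other bears the oxygen of the allyl ether. That oxygen is joined to a methylene, then to C1, which carries one hydrogen and is double-bonded to the terminal C8. The fluorine sits on the ring two bonds from C7, and the imine nitrogen sits on the ring carbon next to the oxygen-bearing one.

The step is a closure of a five-membered ring by an aryl radical onto an allyl group.

So what changes? C1-C7 forms, and C8-C1 turns into a single bond; nothing breaks. The new ring takes in the oxygen-bearing ring carbon, the oxygen and the methylene. In the product the open valence sits on C8, outside that ring.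

Open questions: how far apart are C1 and C7 at the saddle, what has happened to C8-C1 there, how high is the climb, and where does the step finish?

For the gap between C1 and C7, the computation finds C1-C7 of length 2.33 Å at the saddle and a C1-C7 distance of 1.52 Å at the product end. For C8-C1, the computed lengths are a C8-C1 distance of 1.32 Å at the reactant end, a C8-C1 distance of 1.34 Å in the transition structure and a C8-C1 distance of 1.48 Å in the path's last minimum.

Now the energies. The source of both geometries and energies is OrbMol v2, a neural network potential. For these notes, the scale is gas-phase free energy (low modes treated after Grimme, at 298 K and 1 atm), from the minimum on the reactant side. The climb comes out as a barrier of 2.6 kcal/mol. The balance of the step is a reaction energy of -33.9 kcal/mol, from the first minimum to the last. The barrier is that of a single starting conformer. The potential imitates ωB97M-V with def2-TZVPD.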